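`C[Se:3]c1ncco1.Clc1ccc([C:5](=[O:2])[O:6][OH:9])cc1`

Two bonds have to form, Se3-O9 and H9-O2, and two have to break, O9-H9 and O9-O6, in the step `C[Se:3]c1ncco1.Clc1ccc([C:5](=[O:2])[O:6][OH:9])cc1>>C[Se@@:3](c1ncco1)=[O:9].Clc1ccc([C:5]([OH:2])=[O:6])cc1`. As drawn, from left to right, this step is an oxidation of a selenide to the selenoxide by a peracid. On the left, Se3 carries a methyl group and a five-membered ring with one nitrogen and one oxygen atom. In its partner, O9 stands between O6 and H9, and O6 is joined to C5, which holds O2 by a double bond. C5 stands on a six-membered carbon ring that also bears a chlorine atom. On the right, Se3 carries O9, and O2 bears the former H9. C5-O2 drops to a single bond and O6-C5 rises to a double bond. So O9 ends on Se3 and H9 ends on O2.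

How high does the saddle point stand above the complex of the two partners? What is the reaction energy of the step? And how far do these two numbers differ from level to level?

The saddle point and the minima on both sides were optimised at B3LYP-D3(BJ)/def2-SVP, and each further level named below is a single point on those structures. The level is B3LYP-D3(BJ)/def2-SVP in the gas phase and the energies are given in electronic energy, unless something else is named; a barrier is counted from the complex of the two partners. For the level of the optimisation, the calculation arrives at a barrier above the complex of the two partners, in electronic energy at B3LYP-D3(BJ)/def2-SVP in the gas phase that comes to 16.2 kcal/mol. The step as a whole comes out with a reaction energy of -31.8 kcal/mol between the minima at the two ends of the path, in electronic energy at B3LYP-D3(BJ)/def2-SVP in the gas phase.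

The next level in line leaves out the dispersion term and keeps the basis set. Here the saddle point has a barrier above the complex of the two partners, in electronic energy at B3LYP/def2-SVP//B3LYP-D3(BJ)/def2-SVP in the gas phase that comes to 10.9 kcal/mol. For the whole step, this single point returns a reaction energy of -33.7 kcal/mol between the minima at the two ends of the path, in electronic energy at B3LYP/def2-SVP//B3LYP-D3(BJ)/def2-SVP in the gas phase. As for the dispersion term itself, at B3LYP-D3(BJ)/def2-SVP, in electronic energy, the D3(BJ) dispersion term raises the barrier, counted from the complex of the two partners, by 5.3 kcal/mol.

Keeping the functional of the optimisation, one can turn to another basis set. That calculation yields a barrier above the complex of the two partners, in electronic energy at B3LYP-D3(BJ)/6-31G(d)//B3LYP-D3(BJ)/def2-SVP in the gas phase that comes to 15.0 kcal/mol. The step as a whole then has a reaction energy of -29.3 kcal/mol between the minima at the two ends of the path, in electronic energy at B3LYP-D3(BJ)/6-31G(d)//B3LYP-D3(BJ)/def2-SVP in the gas phase. From B3LYP-D3(BJ)/def2-SVP to B3LYP-D3(BJ)/6-31G(d)//B3LYP-D3(BJ)/def2-SVP the barrier, counted from the complex of the two partners, falls by 1.2 kcal/mol; both barriers are in electronic energy in the gas phase.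

The remaining level has another functional and another basis set. On the same structures it returns a barrier above the complex of the two partners, in electronic energy at ωB97X-D/def2-TZVP//B3LYP-D3(BJ)/def2-SVP in the gas phase that comes to 22.4 kcal/mol. The whole step there comes to a reaction energy of -36.5 kcal/mol between the minima at the two ends of the path, in electronic energy at ωB97X-D/def2-TZVP//B3LYP-D3(BJ)/def2-SVP in the gas phase. From B3LYP-D3(BJ)/def2-SVP to ωB97X-D/def2-TZVP//B3LYP-D3(BJ)/def2-SVP the barrier, counted from the complex of the two partners, rises by 6.2 kcal/mol; both barriers are in electronic energy in the gas phase.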